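`c1ccc([C@H:3]2[CH:7]=[CH:4][CH2:9][N:8]=[N:5]2)nc1`

A: Two bonds have to break, C3-N5 and C9-N8, and the drawn structures show no new bond forming between atoms that were apart. The rest is a change of order: C3-C7 rises to a double bond, C4-C9 rises to a double bond, C7-C4 drops to a single bond, and N8-N5 becomes the triple bond of `N#N`.

B: Read me the reactant, so that I can place those labels.

A: The reactant `c1ccc([C@H:3]2[CH:7]=[CH:4][CH2:9][N:8]=[N:5]2)nc1` is a six-membered ring of C3, C7, C4, C9, N8 and N5. C7 and C4 carry the drawn carbon-carbon double bond, N8 and N5 the drawn nitrogen-nitrogen double bond. C3 bears the pyridine ring and one hydrogen, and C9 is a methylene group.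

B: And what leaves the ring?

A: The ring opens into two molecules: `N#N` and the open chain `[CH2:9]=[CH:4]/[CH:7]=[CH:3]/c1ccccn1`, whose four chain carbons run C3, C7, C4, C9. C9 is now the methylene end of the diene, and C3 still holds the pyridine ring. C3 is a stereocentre as drawn in the reactant. In the product it is a carbon of a trans double bond, so that stereocentre is gone.

B: Where do the structures of this step come from?

A: The saddle point and the minima on both sides were optimised at B3LYP-D3(BJ)/def2-SVP. Every other level is a single point on those geometries.

B: Then the open questions are these. Which way does each other level shift the barrier, and by how much? How high is the barrier at each level? What is the reaction energy at each?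

A: We need the counting settled. Barriers are counted from the reactant at its lowest located minimum; unless something else is named they are given in electronic energy, in the gas phase, at B3LYP-D3(BJ)/def2-SVP.

B: Begin with the first of the other levels. What does that change do?

A: The calculation has it that in electronic energy in the gas phase, the change from B3LYP-D3(BJ)/def2-SVP to B3LYP/6-31G(d)//B3LYP-D3(BJ)/def2-SVP lowers the barrier, counted from the reactant at its lowest located minimum, by 1.3 kcal/mol.

B: And the next level?

A: On the same geometries, in electronic energy in the gas phase, the change from B3LYP-D3(BJ)/def2-SVP to PBE0-D3(BJ)/def2-TZVP//B3LYP-D3(BJ)/def2-SVP raises the barrier, counted from the reactant at its lowest located minimum, by 2.1 kcal/mol.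

B: Then the remaining level.

A: On those geometries, in electronic energy in the gas phase, the change from B3LYP-D3(BJ)/def2-SVP to ωB97X-D/def2-SVP//B3LYP-D3(BJ)/def2-SVP raises the barrier, counted from the reactant at its lowest located minimum, by 5.9 kcal/mol.

B: Those were shifts. Now the barriers themselves, in that order, with the optimisation's own level at the head.

A: Keeping the structures of the saddle point and of the minima on both sides as B3LYP-D3(BJ)/def2-SVP gave them, the barrier in electronic energy above the reactant at its lowest located minimum in the gas phase is 6.4 kcal/mol at B3LYP-D3(BJ)/def2-SVP, 5.1 kcal/mol at B3LYP/6-31G(d), 8.4 kcal/mol at PBE0-D3(BJ)/def2-TZVP and 12.2 kcal/mol at ωB97X-D/def2-SVP.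

B: Now the whole step, from the ring to the diene and `N#N`. What separates the two sides?

A: For the reactant against both products, the calculation gives a reaction energy of -37.5 kcal/mol in electronic energy between the separate, relaxed molecules of the two sides at B3LYP-D3(BJ)/def2-SVP in the gas phase.

B: And the single points, in the same order?

A: Next comes a reaction energy of -41.7 kcal/mol in electronic energy between the separate, relaxed molecules of the two sides at B3LYP/6-31G(d)//B3LYP-D3(BJ)/def2-SVP in the gas phase. Behind it stands a reaction energy of -33.8 kcal/mol in electronic energy between the separate, relaxed molecules of the two sides at PBE0-D3(BJ)/def2-TZVP//B3LYP-D3(BJ)/def2-SVP in the gas phase. Then comes a reaction energy of -33.5 kcal/mol in electronic energy between the separate, relaxed molecules of the two sides at ωB97X-D/def2-SVP//B3LYP-D3(BJ)/def2-SVP in the gas phase. Outside that comparison, ωB97M-V/def2-TZVP, which benchmarks usually find more accurate, gives this step a reaction energy of -40.1 kcal/mol on the same geometries. ωB97M-V/def2-TZVP also gives this step a barrier of 10.5 kcal/mol, though there it is not clearly the better level.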